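Let us start with what stands on the board: `O=C/[CH:3]=[CH:2]/C(F)(F)F.C[C:5](=[O:7])[O:9][OH:6]>>O=C[C@@H:3]1[C@@H:2](C(F)(F)F)[O:6]1.C[C:5]([OH:7])=[O:9]`. The alkene `O=C/[CH:3]=[CH:2]/C(F)(F)F` has an aldehyde group on C3 and a trifluoromethyl group on C2. In the peracid `C[C:5](=[O:7])[O:9][OH:6]`, O6 carries H6 and is joined to O9, O9 is joined to C5, and C5 holds the carbonyl oxygen O7 and a methyl group. Reading across the arrow, C2-O6 and C3-O6 form, O6-O9 and O6-H6 break, and H6-O7 forms. C3-C2 and C5-O7 each drop to a single bond, and O9-C5 rises to a double bond.

We now change one thing: the methyl group on C5 gives way to a trifluoromethyl group, in `FC(F)(F)[C:5](=[O:7])[O:9][OH:6]`. The changed group sits on C5. No bond forms or breaks at C5, only the order of its two bonds to oxygen changes, and O9 links C5 to the oxygen that is delivered.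

From these structures the forecaster reasoned that the two groups on the alkene would make it a sluggish nucleophile. It reasoned that a trifluoromethyl group on C5 would pull electron density from the carbonyl and the peroxide linkage. That pull should make O6 more electrophilic and weaken O6-O9. The forecaster judged that electrophilicity at O6 would be the main demand of the transfer. The forecaster expected the trifluoromethyl member to have the lower barrier and guessed a definite gap between the two.

The level is ωB97M-V/def2-TZVP//B3LYP-D3(BJ)/def2-SVP in the gas phase and the energies are given in electronic energy, unless something else is named; a barrier is counted from the separated molecules. The blind forecast that the trifluoromethyl member would have the lower barrier holds: the barrier in electronic energy above the separated molecules at ωB97M-V/def2-TZVP//B3LYP-D3(BJ)/def2-SVP in the gas phase for the trifluoromethyl member, 27.1 kcal/mol, is lower than that for the methyl member, 31.0 kcal/mol. On the size of the gap, the blind forecast of 4.0 kcal/mol for the gap by which the trifluoromethyl member would lie below the other, both barriers taken in electronic energy above the separated molecules at ωB97M-V/def2-TZVP//B3LYP-D3(BJ)/def2-SVP in the gas phase, came out 0.1 kcal/mol too large, which counts as a hit. Going from one member to the other, the barrier in electronic energy above the separated molecules at ωB97M-V/def2-TZVP//B3LYP-D3(BJ)/def2-SVP in the gas phase of the methyl member lies 3.9 kcal/mol above that of the trifluoromethyl member.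

Now we look at the two transition states. The bond orders are of Wiberg's kind, in the IAO basis and the charges are IAO charges, at B3LYP-D3(BJ)/def2-SVP. The transition state is early in both members.

O9 stands on C5, and the bond we ask about next is O6-O9. Set beside C3-O6, at the transition state of the methyl member, O6-O9 is further along than C3-O6, and at the transition state of the trifluoromethyl member, C3-O6 is less advanced than O6-O9. Set beside C2-O6, at the transition state of the trifluoromethyl member, O6-O9 and C2-O6 are about equally far along.

The proton comes next: H6 leaves O6 for O7. At the transition state of the methyl member, H6-O7 and O6-H6 are about equally far along, and H6-O7 and O6-H6 are about equally far along at the transition state of the trifluoromethyl member. Against the proton's bonds, O6-O9 is further along than H6-O7 at the transition state of the methyl member, and at the transition state of the trifluoromethyl member, O6-O9 is further along than H6-O7.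

Then come the two alkene carbons. At the transition state of the methyl member, C3-O6 is less advanced than C2-O6, and at the transition state of the trifluoromethyl member, C3-O6 is less advanced than C2-O6. Turning to the proton once again, at the transition state of the methyl member, C2-O6 is further along than H6-O7, and C2-O6 is further along than H6-O7 at the transition state of the trifluoromethyl member.

Let us take stock of the whole set of atoms and bonds. The two members are about the same in the mean share of their change in bond order that the several forming and breaking bonds have made, the charge on C2, the charge on O6, the charge on H6, the charge on O9 and the synchronicity, all at the transition state. On the carbon that bears the aldehyde group, the charge on C3 at the transition state of the methyl member, -0.15 e, is more negative than that at the transition state of the trifluoromethyl member, -0.11 e. At the carbonyl oxygen, the calculation has O7 with a charge of -0.47 e at the transition state of the methyl member and O7 with a charge of -0.45 e at the transition state of the trifluoromethyl member.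

At the end of the step, the reaction energy in electronic energy between the separate, relaxed molecules of the two sides at ωB97M-V/def2-TZVP//B3LYP-D3(BJ)/def2-SVP in the gas phase for the methyl member, -46.9 kcal/mol, is higher than that for the trifluoromethyl member, -50.2 kcal/mol. We finish with a second pair of barriers: the barrier in electronic energy above the separated molecules at B3LYP-D3(BJ)/def2-SVP in the gas phase for the methyl member, 16.8 kcal/mol, is higher than that for the trifluoromethyl member, 14.1 kcal/mol.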